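Reading the drawing first, `Br[C:9]([CH:2]=[CH2:8])=[CH2:5].C[C:4](C=O)=[CH2:6]>>C[C@:4]1(C=O)[CH2:8][CH:2]=[C:9](Br)[CH2:5][CH2:6]1` has a bromine on C9, one carbon in from the methylene end C5, and it has a methyl group and a formyl group on C4, itself a reacting carbon. The other reacting ends, C8 and C6, are plain methylene carbons. The new bonds C8-C4 and C5-C6 close a six-membered carbon ring. C2-C9 rises to a double bond, while C8-C2, C9-C5 and C4-C6 each drop to a single bond. As drawn, from left to right, this step is a Diels-Alder reaction.

The forecaster reasoned that the formyl group should make the alkene a good acceptor by lowering its empty orbital. It thought the methyl group would work against the reaction, since C4 would become quaternary. The bromine was expected to do little to the barrier. On balance the forecaster expected a barrier somewhat above that of the unsubstituted parent reaction. The forecaster reasoned that turning two pi bonds into two sigma bonds should be strongly downhill. It judged that lost conjugation between carbonyl and alkene should offset some of that gain, and that the quaternary centre should offset some more. It expected a step a little less favourable than the parent case.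

From here on the calculation does the talking. Throughout, unless something else is named, an energy here is an electronic energy at ωB97M-V/def2-TZVP on geometries from B3LYP-D3(BJ)/def2-SVP in the gas phase and a barrier is counted from the separated molecules. The transition state it locates is endo, with the formyl group s-cis to the reacting C4-C6 double bond, and the reacting atoms form a ring of six atoms. The starting figure for the climb is a barrier of 19.7 kcal/mol at ωB97M-V/def2-TZVP//B3LYP-D3(BJ)/def2-SVP in the gas phase, in electronic energy, above the separated molecules. On that figure, the blind forecast of 21.0 kcal/mol for the barrier in electronic energy above the separated molecules at ωB97M-V/def2-TZVP//B3LYP-D3(BJ)/def2-SVP in the gas phase proved 1.3 kcal/mol too high, which counts as a hit.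

The next rung of the ladder is a barrier of 21.2 kcal/mol at ωB97M-V/def2-TZVP//B3LYP-D3(BJ)/def2-SVP in the gas phase, in electronic energy with zero-point energy, above the separated molecules. After that comes a barrier of 20.6 kcal/mol at ωB97M-V/def2-TZVP//B3LYP-D3(BJ)/def2-SVP in the gas phase, in enthalpy, above the separated molecules. The step to free energy gives a barrier of 34.3 kcal/mol at ωB97M-V/def2-TZVP//B3LYP-D3(BJ)/def2-SVP in the gas phase, in free energy (harmonic, 1 atm), above the separated molecules. Going from electronic energy to free energy (harmonic, 1 atm) at B3LYP-D3(BJ)/def2-SVP in the gas phase raises the barrier, counted from the separated molecules, by 14.6 kcal/mol. Treating the low modes differently gives a barrier of 34.9 kcal/mol at ωB97M-V/def2-TZVP//B3LYP-D3(BJ)/def2-SVP in the gas phase, in free energy (low modes after Grimme, 1 atm), above the separated molecules.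

The standard state of a free energy for dissolved molecules is the reference concentration at which each species is taken to stand. With that reference changed, the calculation has a barrier of 32.4 kcal/mol at ωB97M-V/def2-TZVP//B3LYP-D3(BJ)/def2-SVP in the gas phase, in free energy (harmonic, 1 M), above the separated molecules. The last variant is a barrier of 33.0 kcal/mol at ωB97M-V/def2-TZVP//B3LYP-D3(BJ)/def2-SVP in the gas phase, in free energy (low modes after Grimme, 1 M), above the separated molecules.

Now to where the step leads, the brominated ring. The calculation also holds a -38.8 kcal/mol reaction energy at B3LYP-D3(BJ)/def2-SVP in the gas phase, in electronic energy, between the minima at the two ends of the path. The path ends at a -41.3 kcal/mol reaction energy at ωB97M-V/def2-TZVP//B3LYP-D3(BJ)/def2-SVP in the gas phase, in electronic energy, between the minima at the two ends of the path. The step also carries a -44.8 kcal/mol reaction energy at ωB97M-V/def2-TZVP//B3LYP-D3(BJ)/def2-SVP in the gas phase, in electronic energy, between the separate, relaxed molecules of the two sides. The blind forecast of -36.0 kcal/mol for the reaction energy in electronic energy between the separate, relaxed molecules of the two sides at ωB97M-V/def2-TZVP//B3LYP-D3(BJ)/def2-SVP in the gas phase proved 8.8 kcal/mol too high.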